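`[H]/N=[CH:5]/[N+:7](=[O:8])[C:2]([O-:6])=[CH2:9]`

Look first at what sits on the reacting atoms: C5 is an imine carbon, N7 is a positively charged nitrogen with a double bond to O8, and O6 is a negatively charged oxygen on C2, which also carries the methylene end C9. The reaction as drawn is `[H]/N=[CH:5]/[N+:7](=[O:8])[C:2]([O-:6])=[CH2:9]>>[H]/N=[CH:5]/[O:6][C:2](=[CH2:9])[N:7]=[O:8]`. The bonds that change in this step: a carbon-oxygen bond forms and a carbon-nitrogen bond breaks; the members of its class, steps that start from one molecule, drawn from a public data set and recomputed here, share this pattern. Membership goes by the changing bonds and by which of them share an atom, not by what else the molecule bears; the largest member has 10 non-hydrogen atoms.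

The reactant is one open chain holding two formal charges, plus on N7 and minus on O6, with C2 standing between them. N7 has three neighbours: C5, O8 and C2. C5 carries one hydrogen and a double bond to the imine nitrogen, which has a hydrogen of its own, and its remaining bond goes to N7. C2 also has three neighbours: O6, N7 and C9, with a double bond to C9. O6 has C2 as its one neighbour. O6 and N7 are both attached to C2, and C5 is the carbon that changes partner between them. The new bond C5-O6 forms, and C5-N7 breaks. The product is a neutral open chain. In it, O6 links C5 and C2 as an ether oxygen, C5 bears O6 in place of N7, and N7 bears O8 and C2 alone, as a nitroso group on C2.

B3LYP-D3(BJ)/def2-SVP for energies, geometries and harmonic frequencies alike, an ideal gas at 298.15 K and 1 atm; in this class one molecule passes through the saddle point, and barriers count from the minimum at the reactant end of the path. Three terms lead from the electronic barrier to the free energy of activation: zero-point energy, thermal enthalpy, and minus the temperature times the entropy, each as a change. This step's barrier goes from 24.3 kcal/mol in electronic energy to 23.4 kcal/mol in free energy: by -0.9 kcal/mol. The class is counted over 137 steps: their median correction is -2.3 kcal/mol, and four in five of them fall between -3.4 kcal/mol and -0.6 kcal/mol; the step told here lies inside that range. To estimate a further step of this class, take 2.3 kcal/mol off its electronic barrier and expect to be within 1.7 kcal/mol, as for at least four in five counted steps. The rule's answer for this step is 22.0 kcal/mol, the calculated barrier 23.4 kcal/mol; they part by 1.4 kcal/mol: inside the margin.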